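`CC/[CH:1]=[N+:8](/C)[O-:4].C[C:6]#[C:3]Br`

Two bonds have to be made, C1-C3 and O4-C6, and none has to be broken outright. That is what the drawn structures allow a sceptic to say, and everything beyond it has to be asked for.

The structures come next. The first partner is `CC/[CH:1]=[N+:8](/C)[O-:4]`. In it C1 is doubly bonded to N8, N8 carries a methyl group and a formal positive charge, and O4 carries the formal negative charge. The second partner is `C[C:6]#[C:3]Br`, a triple bond between C6, which bears a methyl group, and C3, which bears the bromine. The product is `CC[C@H:1]1[N:8](C)[O:4][C:6](C)=[C:3]1Br`, a five-membered ring. Reading its drawing against the partners gives the other changes: C1-N8 drops to a single bond and C3-C6 drops to a double bond. The reacting atoms C1, N8, O4, C6 and C3 form a ring of five atoms at the transition state.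

What is still open? How many stages does the path have? Where on it does the transition state lie? How high is it? And where does each of the two new bonds stand as the path goes on?

The number of stages is the thing to know at the start, and here the path has a single stage. A single transition state is then all there is to locate.

Lengths alone do not tell how much of a bond is there, and a second measure is needed: the bond orders are of Wiberg's kind, in the IAO basis. Energies need a convention as well: unless something else is named, an energy here is an electronic energy at B3LYP-D3(BJ)/def2-SVP in the gas phase, and a barrier is counted from the complex of the two partners.

Now the path, from the reactant end. The atoms to watch are C1 facing C3 and O4 facing C6. In the calculation, at 27% of the stretch of the path in which the bonds change the electronic energy at B3LYP-D3(BJ)/def2-SVP in the gas phase is 15.1 kcal/mol above the complex of the two partners, with C1-C3 at 2.36 Å (bond order 0.19), O4-C6 at 2.32 Å (0.17).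

Is that point near the top? As for the location, the transition state comes at 37% of the stretch of the path in which the bonds change. How is that place to be read against the bond changes themselves? Judged by how far the bond changes have come, the transition state is early.

How high is the top, then? The path's own level gives a barrier in electronic energy above the complex of the two partners at B3LYP-D3(BJ)/def2-SVP in the gas phase that comes to 16.2 kcal/mol. A sceptic asks what a second functional makes of the same geometries, and the reply is a barrier in electronic energy above the complex of the two partners at ωB97M-V/def2-TZVP//B3LYP-D3(BJ)/def2-SVP in the gas phase that comes to 19.0 kcal/mol.

Beyond the top, the same two contacts are the ones to look at again, with their lengths and bond orders side by side. On the product side, at 51% of the stretch of the path in which the bonds change the electronic energy at B3LYP-D3(BJ)/def2-SVP in the gas phase is 13.2 kcal/mol above the complex of the two partners, with C1-C3 at 2.01 Å (bond order 0.53), O4-C6 at 2.07 Å (0.42).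

What remains is to ask where each new bond passes the midpoint of its own change. For the carbon-carbon bond, C1-C3 reaches half of its change at 49% of the stretch of the path in which the bonds change. For the oxygen-carbon bond, O4-C6 reaches half of its change at 60% of that stretch.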